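`C[C-:8]=[N+:1]=[C:7](C)[C:6](O)=[CH2:5]`

Let us start with the ring of atoms in which the bonds change: at the saddle point the reacting atoms C8, N1, C7, C6 and C5 form a ring of five. We draw the open chain on the left of the board, `C[C-:8]=[N+:1]=[C:7](C)[C:6](O)=[CH2:5]`. C8 carries a methyl group and the formal negative charge, N1 next to it carries the formal positive charge, and N1 is joined by double bonds to both carbon neighbours. C7 bears a methyl group as well and is linked to C6, which holds the hydroxyl group and the terminal methylene C5.

On the right we draw the product, `C[C:8]1=[N:1][C:7](C)=[C:6](O)[CH2:5]1`. Reading across, the two chain ends meet: C5-C8 forms, and that closes the chain into a ring. Along the chain the drawn bonds change places. C5-C6 drops to a single bond, C6-C7 rises to a double bond, and C7-N1 drops to a single bond. The formal charges on C8 and N1 are gone in the product, and the hydroxyl group now stands on a double bond inside the ring. The whole step reads `C[C-:8]=[N+:1]=[C:7](C)[C:6](O)=[CH2:5]>>C[C:8]1=[N:1][C:7](C)=[C:6](O)[CH2:5]1`.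

So much for what the drawings tell us. Now the questions we want on the board. How high is the barrier to this closure? And how much does that number move when we keep the structures and change only the level at which the energy is evaluated? We fix our convention: the level is B3LYP-D3(BJ)/def2-SVP in the gas phase and the energies are given in electronic energy, unless something else is named; a barrier is counted from the minimum at the reactant end of the path.

The saddle point and the minima on both sides come from that one optimisation, and every other level is a single point on those structures. We take the shifts before the barriers, and we go through the levels by name, beginning with the close relative of the geometry's own level. The calculation finds that going from B3LYP-D3(BJ)/def2-SVP to B3LYP/def2-SVP//B3LYP-D3(BJ)/def2-SVP, in electronic energy in the gas phase, raises the barrier, counted from the minimum at the reactant end of the path, by 1.1 kcal/mol. Next we change to another level with another basis set, and here going from B3LYP-D3(BJ)/def2-SVP to M06-2X/def2-TZVP//B3LYP-D3(BJ)/def2-SVP, in electronic energy in the gas phase, moves the barrier, counted from the minimum at the reactant end of the path, by 0.7 kcal/mol, which counts as about the same. For the remaining level the calculation finds that going from B3LYP-D3(BJ)/def2-SVP to ωB97M-V/def2-TZVP//B3LYP-D3(BJ)/def2-SVP, in electronic energy in the gas phase, lowers the barrier, counted from the minimum at the reactant end of the path, by 1.9 kcal/mol.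

Now we write the barriers themselves under the shifts, in the same order of levels. According to the calculation, with the saddle point and the minima on both sides kept as optimised at B3LYP-D3(BJ)/def2-SVP, the barrier in electronic energy above the minimum at the reactant end of the path in the gas phase comes to 10.5 kcal/mol at B3LYP-D3(BJ)/def2-SVP, 11.6 kcal/mol at B3LYP/def2-SVP, 11.3 kcal/mol at M06-2X/def2-TZVP and 8.6 kcal/mol at ωB97M-V/def2-TZVP.

What about the other end of the path, the energy between the two minima? We give it a corner of its own on the board. At the geometry's own level the calculation gives a -44.1 kcal/mol reaction energy in electronic energy between the minima at the two ends of the path at B3LYP-D3(BJ)/def2-SVP in the gas phase. Then comes a -43.5 kcal/mol reaction energy in electronic energy between the minima at the two ends of the path at B3LYP/def2-SVP//B3LYP-D3(BJ)/def2-SVP in the gas phase. After that the calculation gives a -48.2 kcal/mol reaction energy in electronic energy between the minima at the two ends of the path at M06-2X/def2-TZVP//B3LYP-D3(BJ)/def2-SVP in the gas phase. The entry that completes the column is a -51.5 kcal/mol reaction energy in electronic energy between the minima at the two ends of the path at ωB97M-V/def2-TZVP//B3LYP-D3(BJ)/def2-SVP in the gas phase.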